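Notes on one step, starting from the drawing: `[CH2:4]=[O+:2][O-:8].FC(F)C1(C(F)F)CCC([OH:9])CC1>>FC(F)C1(C(F)F)CCC([O:9][CH2:4][O:2][OH:8])CC1`. On the left partner, C4 is a methylene end, carrying two hydrogens and a double bond to O2. O2 bears the formal plus charge, and O8, bonded to O2 and to nothing else, bears the formal minus charge. On the right partner, O9 is a hydroxyl oxygen: it holds H9 and is bonded to a ring carbon. The ring is a six-membered carbon ring. Across that ring, a single ring carbon holds two difluoromethyl groups, with the four fluorines split evenly between them.

On the product side, the chain from the ring runs O9, C4, O2, O8, H9. Reading the two sides against each other, C4-O9 forms, O8-H9 forms and O9-H9 breaks. C4-O2 drops to a single bond. Two bonds form and one breaks, and H9 is the one atom that changes partners outright. The ring and both difluoromethyl groups stay as drawn.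

As drawn, from left to right, this step is an addition of the O-H bond of a single water or alcohol molecule across a carbonyl oxide, computed in the gas phase.

Conventions for these notes: energies are given in electronic energy at B3LYP-D3(BJ)/def2-SVP in the gas phase and a barrier is counted from the complex of the two partners, unless something else is named; bond orders are Wiberg bond orders in the IAO basis.

Now the path, from the reactant end. Watching C4-O9, O8-H9 and O9-H9, at 1% of the stretch of the path in which the bonds change, the electronic energy at B3LYP-D3(BJ)/def2-SVP in the gas phase is 2.0 kcal/mol above the complex of the two partners, with C4-O9 at 2.36 Å (bond order 0.13), O8-H9 at 1.74 Å (0.12), O9-H9 at 0.99 Å (0.75).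

Where does the transition state lie? In the calculation, the transition state comes at 30% of the stretch of the path in which the bonds change. How high is it? The climb comes out as a 3.7 kcal/mol barrier above the complex of the two partners, in electronic energy at B3LYP-D3(BJ)/def2-SVP in the gas phase. Beside it stands a 3.1 kcal/mol barrier above the complex of the two partners, in electronic energy at ωB97M-V/def2-TZVP//B3LYP-D3(BJ)/def2-SVP in the gas phase. The path has a single stage.

How much of the bond change has happened at that saddle point? Computed, the three forming and breaking bonds have made 21% of their change in bond order at the transition state, on average: by that measure (under 40% early, over 60% late) it is early; where it lies on the way, in per cent of the stretch, is another measure. Which of the two bonds to H9 has come further there? O8-H9 and O9-H9 are about equally far along at the transition state. Do these two change one after the other, or as a pair? Along the path O8-H9 and O9-H9 change together. And where on the stretch does C4-O9 reach the middle of its change? C4-O9 reaches half of its change at 45% of the stretch of the path in which the bonds change.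

Back to C4-O9, O8-H9 and O9-H9: at 99% of the stretch of the path in which the bonds change, the electronic energy at B3LYP-D3(BJ)/def2-SVP in the gas phase is 36.5 kcal/mol below the complex of the two partners, with C4-O9 at 1.42 Å (bond order 0.95), O8-H9 at 0.98 Å (0.82), O9-H9 at 1.96 Å (0.05).

From the point at 99% of that stretch the energy has 3.4 kcal/mol yet to fall to the minimum at the product end of the path. The step has a reaction energy that comes to -39.9 kcal/mol between the minima at the two ends of the path, in electronic energy at B3LYP-D3(BJ)/def2-SVP in the gas phase.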